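Start with what stands on the reacting atoms in `Brc1ccc(C[CH:7]=[O+:3][BH3-:8])cc1>>Brc1ccc(C[CH2:7][O:3][BH2:8])cc1`. C7 carries one hydrogen and a methylene group, and that methylene group links it to a benzene ring with a bromine atom at the opposite ring position. C7 is drawn with a double bond to O3. O3 has a formal positive charge and is joined to B8. B8 bears three hydrogens, one of them H8, and has a formal negative charge. The starting molecule is the adduct of borane and an aldehyde, with the aldehyde oxygen O3 bound to boron. What a synthetic chemist sees here is an aldehyde carbon being reduced by the boron on its own oxygen. H8 passes from B8 to C7, the two neighbours of O3: the H8-C7 bond forms and the B8-H8 bond breaks. C7-O3 drops to a single bond. The product is a neutral compound with no formal charges, in which C7 now bears two hydrogens and B8 bears two.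

A card (a summary in numbers, counted over reactions of one class) of this reaction's class rests on 44 reactions that we have computed ourselves; each is, as drawn, a hydride shift from boron to carbon in the Lewis adduct of a borane and a carbonyl compound; without exception they start from the adduct of an aldehyde whose formyl group stands on a CH2 group, and borane or dimethylborane, and have their barrier counted from that adduct, not from the free reactants. The level is ωB97M-V/def2-TZVP//B3LYP-D3(BJ)/def2-SVP in the gas phase, the energies are electronic, and a barrier counts from the minimum at the reactant end of the path. Half of the card's barriers lie under 12.6 kcal/mol, half over it; the middle eight tenths reach from 9.7 kcal/mol to 14.0 kcal/mol. Tried on its own members, each left out in turn, the median of the others misses the calculated barrier by 1.6 kcal/mol on the mean; 73% of these estimates lie within two kcal/mol. For this reaction, left out of the count, the card says 12.5 kcal/mol. Calculated, this reaction's barrier is 13.6 kcal/mol. Among the card's barriers this one lies inside the span that holds eight of ten. The estimate is 1.1 kcal/mol too low; this miss is smaller than the card's mean error, 1.6 kcal/mol. At the saddle point, for H8-C7 the card's middle eight tenths run from 1.92 Å to 2.12 Å, the card's estimate is 2.03 Å, the calculated length 2.11 Å; for B8-H8 the card's middle eight tenths run from 1.24 Å to 1.26 Å, the card's estimate is 1.25 Å, the calculated length 1.24 Å.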